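`C/N=[C:8](/N)[C:7](=[O:4])[CH:6](C)C`

Start with what has to be made and broken: C6-C8 forms, while C6-C7 and C7-C8 break, in `C/N=[C:8](/N)[C:7](=[O:4])[CH:6](C)C>>[O+:4]#[C-:7].C/N=[C:8](/N)[CH:6](C)C`. Sorted by what happens to the bonds, this step stands with steps that start from one molecule, from two public data sets, recomputed alike, in which likewise a carbon-carbon bond forms, two carbon-carbon bonds break and a carbon-oxygen double bond becomes a triple bond. Of a structure only the changing bonds, and which of them have an atom in common, decide on membership; 10 non-hydrogen atoms is the largest member's size. What is the reactant? It is a ketone: C7 carries a double bond to O4 and single bonds to two carbons, C6 and C8. What sits on C6? One hydrogen and two methyl groups. And on C8? An amino group, and a double bond to a nitrogen that bears a methyl group, the arrangement of an amidine. What about the saddle point? There three of the four labelled atoms form a ring, and the other labelled atom lies outside it. And what comes out? Two molecules from one. Which atom is lost from the carbon skeleton? C7, carrying O4 with it. C7 and O4 now make up carbon monoxide, joined by a triple bond, with a formal negative charge on C7 and a formal positive charge on O4. In the other molecule, an amidine, C8 bears C6 where it bore C7, and C6 bears C8 in the same way. Barriers from the minimum at the reactant end of the path, in electronic energy, in the gas phase, on geometries optimised at B3LYP-D3(BJ)/def2-SVP. 80.4 kcal/mol at B3LYP/def2-SVP, 78.4 kcal/mol at B3LYP-D3(BJ)/def2-SVP: this step's barrier moves by -2.0 kcal/mol between the two. That move has a median of -0.8 kcal/mol in its class (37 steps computed alike) and runs from -1.5 kcal/mol to 0.0 kcal/mol in eight of ten: this step lies under the lower end of that span. An estimate for a next step of the class computed alike: its barrier at B3LYP/def2-SVP and the class's median on top, 0.8 kcal/mol either way, for the barrier at B3LYP-D3(BJ)/def2-SVP; eight of ten or more of the counted steps bear that out. With nothing added this step's barriers at B3LYP/def2-SVP and at B3LYP-D3(BJ)/def2-SVP lie 2.0 kcal/mol apart; with the median added the sum reads 79.6 kcal/mol and misses by 1.2 kcal/mol: outside the allowance. This step is itself among the 37 steps counted.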